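A four-membered ring that carries a chlorophenyl group can open in two ways: how high is the barrier when the new alkene comes out Z, and how high when it comes out E?

What is there to open? The starting structure is `Clc1ccc([C@H]2C=CO2)cc1`, a four-membered ring of three carbons and one oxygen, with the chlorophenyl group on its one saturated ring carbon. The labelled drawing `Clc1ccc([C@H:7]2[CH:6]=[CH:5][O:1]2)cc1` has O1 bonded to C5 and to C7, has C5 and C6 sharing the double bond of the ring, and has C7 carrying the aryl group and one hydrogen. The E-alkene path starts from `Clc1ccc([C@@H:7]2[CH:6]=[CH:5][O:1]2)cc1`, the same connectivity drawn with the opposite hand at C7. The two labelled drawings are mirror images, and either enantiomer can take either path.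

Which bonds change? The ring opens at O1-C7, which breaks. O1-C5 rises to a double bond, and this gives the aldehyde group. C6-C7 rises to a double bond, and this gives the alkene, while C5-C6 drops to a single bond. O1 stays bonded to C5, and C6 stays bonded to both C5 and C7, so the open chain runs from C7 through C6 and C5 to O1. Each of the three carbons keeps its one hydrogen.

Do the two paths differ in those bonds? The list of changing bonds is the same for both, and the fork lies in the geometry across C6-C7. The Z-alkene path is `Clc1ccc([C@H:7]2[CH:6]=[CH:5][O:1]2)cc1>>Clc1ccc(/[CH:7]=[CH:6]\[CH:5]=[O:1])cc1`, with the aryl group and C5 on the same side of that double bond. The E-alkene path is `Clc1ccc([C@@H:7]2[CH:6]=[CH:5][O:1]2)cc1>>Clc1ccc(/[CH:7]=[CH:6]/[CH:5]=[O:1])cc1`, with the two on opposite sides. Three questions stay open. What is the O1-C7 distance at each transition state, how high is each barrier, and what goes with the barrier here?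

Take the transition states in turn. Charges are IAO charges and bond orders are Wiberg bond orders in the IAO basis, at B3LYP-D3(BJ)/def2-SVP. On the Z-alkene path the optimised structure has an O1-C7 distance of 2.08 Å at the Z-alkene transition state, with 0.10 e on C7. On the E-alkene path the saddle point has an O1-C7 distance of 1.97 Å at the E-alkene transition state, with 0.08 e on C7. As for the place of the saddle point on each path, the transition state is central in both paths.

Now the heights. What follows is electronic energy at ωB97M-V/def2-TZVP on geometries from B3LYP-D3(BJ)/def2-SVP in the gas phase wherever nothing else is named, with each barrier counted from the reactant at its lowest located minimum. From the Z-alkene path to the E-alkene path the barrier in electronic energy above the reactant at its lowest located minimum at ωB97M-V/def2-TZVP//B3LYP-D3(BJ)/def2-SVP in the gas phase goes down by 8.5 kcal/mol, from 29.3 kcal/mol to 20.8 kcal/mol. For the fork as a whole, the E-alkene path is favoured over the Z-alkene path, of the paths computed.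

What about the far end of each path? Both products hold the same atoms and the same kinds of bonds, and they part only in the geometry across C6-C7. The reaction energy in electronic energy between the separate, relaxed molecules of the two sides at ωB97M-V/def2-TZVP//B3LYP-D3(BJ)/def2-SVP in the gas phase on the E-alkene path, -28.3 kcal/mol, is lower than that on the Z-alkene path, -22.5 kcal/mol.

Where do the transition states part? The one bond that breaks outright on both paths is O1-C7. O1-C7 at the Z-alkene transition state, 2.08 Å, is longer than that bond at the E-alkene transition state, 1.97 Å. And the atom that ends up as the aldehyde oxygen? The charge on O1 at the Z-alkene transition state, -0.45 e, and that at the E-alkene transition state, -0.43 e, are about the same.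

Does the O1-C7 distance at the transition state go along with the barrier here?

In this pair the lower barrier in electronic energy above the reactant at its lowest located minimum at ωB97M-V/def2-TZVP//B3LYP-D3(BJ)/def2-SVP in the gas phase goes with the shorter O1-C7 distance at the transition state.

The geometries come with barriers of their own. The barrier in electronic energy above the reactant at its lowest located minimum at B3LYP-D3(BJ)/def2-SVP in the gas phase on the Z-alkene path, 23.6 kcal/mol, is higher than that on the E-alkene path, 16.3 kcal/mol.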